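We begin with what the forecaster has in front of it: the structures, the bonds that change and the level, and none of the calculated numbers. We put the same drawing on the board: `CC=[C:4]=[O:7].CC[C:5](C)=[C:9]=O>>C/C=[C:4]1\[O:7][C:9](=O)[C@@:5]1(C)CC`.

As drawn, from left to right, this step is a [2+2] cycloaddition of two ketenes to a 4-alkylidene beta-lactone (the diketene type).

Partner A is `CC=[C:4]=[O:7]`, which bears C4 and O7, and partner B is `CC[C:5](C)=[C:9]=O`, which bears C5 and C9.

Let us read the drawing slowly. C5 bears a methyl and an ethyl group and is double-bonded to C9. C4 is double-bonded to O7 and also to the carbon that carries the remaining methyl group. Two bonds form, C5-C4 and C9-O7. C4-O7 drops to a single bond, and C5-C9 drops to a single bond. The drawn product holds a four-membered ring with an exocyclic double bond, and C9 keeps its own carbonyl oxygen.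

Now we follow the forecaster. The forecaster reasoned that C5 should be the nucleophilic end and that it should attack the electrophilic central carbon C4. It expected the lone pair of O7 to swing onto C9 behind that attack, and it expected C9-O7 to stay long at the transition state while C5-C4 would already be well formed. The forecaster argued that the methyl and ethyl groups on C5 and the ethylidene arm on C4 should make the approach of C5 onto C4 hard. The forecaster thought that this should push the barrier above that of the parent dimerization. The forecaster judged that the transition state would be central because one bond should be well on and the other just starting.

Now we turn to the calculation, and we fix our terms: unless something else is named, an energy here is an electronic energy at ωB97M-V/def2-TZVP on geometries from B3LYP-D3(BJ)/def2-SVP in the gas phase, and a barrier is counted from the complex of the two partners. How high is the step? The calculation gives a barrier in electronic energy above the complex of the two partners at ωB97M-V/def2-TZVP//B3LYP-D3(BJ)/def2-SVP in the gas phase that comes to 18.9 kcal/mol. The blind forecast of 28.0 kcal/mol for the barrier in electronic energy above the complex of the two partners at ωB97M-V/def2-TZVP//B3LYP-D3(BJ)/def2-SVP in the gas phase lies 9.1 kcal/mol over the calculated value.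

Over the whole step we have a -31.8 kcal/mol reaction energy in electronic energy between the minima at the two ends of the path at ωB97M-V/def2-TZVP//B3LYP-D3(BJ)/def2-SVP in the gas phase.

Next we look at the structure at the top of the climb. The optimised geometry has a single imaginary frequency of 260i cm-1. How long are the two new contacts there? For the carbon-carbon contact we find a C5-C4 distance of 1.67 Å at the transition state. The forecast of 2.02 Å for C5-C4 is 0.35 Å longer than the calculated value. For the carbon-oxygen contact we find a C9-O7 distance of 2.45 Å. The forecast of 2.30 Å for C9-O7 is 0.15 Å shorter than the calculated value and counts as a hit. For scale, we write beside them a C5-C4 distance of 1.52 Å at the product end of the path and a C9-O7 distance of 1.39 Å.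

Now to the electrons: bond orders are Wiberg bond orders in the IAO basis and charges are IAO charges, at B3LYP-D3(BJ)/def2-SVP. The bond order of C5-C4 at the transition state, 0.69, is larger than that of C9-O7, 0.12. What about the two old double bonds? We write down a bond order of 1.16 for C5-C9 at the transition state and a bond order of 1.44 for C4-O7.

Which way does charge go between the two molecules? Partner A has taken up 0.48 e of charge at the transition state, and partner B has given up 0.48 e of charge at the transition state. On the oxygen we read -0.29 e on O7 at the reactant end of the path and then -0.56 e on O7 at the transition state.

What does the motion across the top look like? Of the stretching of the two forming bonds in the imaginary mode, C9-O7 makes up 74%. Along the path the bonds change in one stage.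

How far has each new bond come? C5-C4 has covered 71% of the way to its product bond order at the transition state, and C9-O7 has covered 12% of the way to its product bond order. On average the two forming bonds stand at 42% of their change in bond order, and we note a synchronicity of 0.29 at the transition state. As to where the top of the path sits, the blind forecast that the transition state would be central holds: the saddle point is central.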